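Begin with the ring of atoms in which the bonds change, and read it off the reaction as drawn: `CC[C:6]#[N+:8][N-:1]C.COC[N:7]=[CH2:9]>>CC[C:6]1=[N:8][N:1](C)[CH2:9][N:7]1COC`. The step drawn here, read from left to right, is a 1,3-dipolar cycloaddition of a nitrile imine to an imine. At the saddle point the reacting atoms form a ring of five, and you can walk round it: C6, N7, C9, N1, N8, and back to C6.

What are the two molecules? On the left stands the nitrile imine, which brings a chain of three reacting atoms: C6, N8 and N1. C6 is drawn triply bonded to N8. N8 carries the formal positive charge, and N1, joined to N8 by a single bond, carries the formal negative charge. The imine brings the other two reacting atoms, N7 and C9, joined by a double bond.

Which bonds form? Two of them, each between one atom of the nitrile imine and one atom of the imine. C6-N7 forms at one end of the chain, and N1-C9 forms at the other. No bond breaks, and the two molecules become one.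

And the bonds that are already there? N7-C9 drops to a single bond. C6-N8 is drawn triple on the left and double on the right.

What does this step bear at its reacting atoms? Go round the ring again. C6 bears an ethyl group. N8 bears no group at all, and its two neighbours are C6 and N1. N1 bears a methyl group. C9 is a methylene end, with two hydrogens. N7 bears a methoxymethyl group: a methylene carbon on N7, then an oxygen, then a methyl group.

Now look at the right-hand side, and you will find all of these again. The product is a single five-membered ring with a double bond between C6 and N8. The ethyl group stands on C6, the methyl group on N1 and the methoxymethyl group on N7, and C9 lies between N1 and N7.

Counted from the complex of the two partners, the energies are electronic, at B3LYP-D3(BJ)/def2-SVP in the gas phase; how far a bond has come is measured by the share made of its change in Wiberg bond order from end to end of the path. This step's barrier is 7.9 kcal/mol and its reaction energy -55.4 kcal/mol. The saddle point has C6-N7 at 2.27 Å (bond order 0.23) and N1-C9 at 2.25 Å (bond order 0.27). There the two forming bonds have come 23% of their way on the mean; in its class, 39 steps computed alike, the median is 21% and eight of ten lie between 19% and 24%: this step lies at the upper edge of that span, within a point of its end. Of these steps the half with a reaction energy of -52.4 kcal/mol or under has its saddle points at a median of 20%, the other half at 22%: 2 points apart, the more downhill half the less far along, but step by step the tie is weak (a correlation of +0.39 between reaction energy and progress; under +0.50): in this class the two halves do not part clearly; this step is of the more downhill half. Three classes, computed alike and ordered by their median reaction energies, each with that median and, behind it, the median of how far the bonds have come at its saddle points: this step's class, 39 steps: -52.4 kcal/mol, 21%; a 1,3-dipolar cycloaddition of an azimine to an alkene, 202 steps: -29.3 kcal/mol, 39%; a 1,3-shift of a silyl group from carbon to oxygen, 136 steps: -7.9 kcal/mol, 54%. On a next step of this step's class allow for 3 points to either side of the class's median: eight of ten or more of its steps lie within that.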